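Which bonds have to be made and which broken in `O=[N+]([O-])c1cccc([C@:8]2(C(F)(F)F)[CH2:7][C:1](=O)[O:9]2)c1>>O=[C:1]=[CH2:7].O=[N+]([O-])c1cccc([C:8](C(F)(F)F)=[O:9])c1`?

As drawn, from left to right, this step is a [2+2] cycloreversion of a beta-lactone to a ketene and a carbonyl compound.

What has to break? The reactant holds a four-membered ring, and its atoms run C8, C7, C1, O9 and back to C8. C7-C8 breaks and O9-C1 breaks. These two ring bonds share no atom, so the ring comes apart into two fragments of two atoms each: C1 with C7, and C8 with O9.

What has to be made? Between atoms that start apart, nothing: each atom pair of the two fragments is already bonded in the ring. The change lies in the order of the two remaining ring bonds. C7-C1 rises to a double bond, and C8-O9 rises to a double bond.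

What do the reacting atoms carry? C1 is the carbonyl carbon of the ring, with a doubly bonded oxygen outside the ring, and its single bonds go to C7 and O9. C7 is a methylene carbon, with two hydrogens and its bonds to C1 and C8. O9 is the ring oxygen and bears nothing beyond C1 and C8. C8 carries the substituents of the molecule: it has four different neighbours, namely O9, C7, a trifluoromethyl group and an aryl ring. That aryl ring bears a nitro group meta to the carbon joined to C8, and the nitro group is drawn with a positive nitrogen and a negative oxygen. C1 and C7 thus bear no substituent beyond the carbonyl oxygen and the hydrogens.

What comes out at the far end? One product is `[CH2:7]=[C:1]=O`, which holds C7 as a terminal methylene group and C1 with its two double bonds. The other is `[O:9]=[C:8](c1cccc([N+](=O)[O-])c1)C(F)(F)F`, a ketone in which O9 is now the carbonyl oxygen and C8 keeps both the trifluoromethyl group and the nitro-bearing aryl ring. Every atom of the reactant ends up in one of these two molecules.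

Where, between this ring and these two molecules, does the saddle point lie?

How far a bond has come means the share that it has made of its change in Wiberg bond order between the path's two ends; energies are electronic, at B3LYP-D3(BJ)/def2-SVP, in the gas phase, counted from the minimum at the reactant end of the path. The barrier comes to 53.0 kcal/mol, the reaction energy to +25.4 kcal/mol. The saddle point has C7-C8 at 2.12 Å (bond order 0.40) and O9-C1 at 1.92 Å (bond order 0.34).

On the mean the two breaking bonds have come 63% of their way at the saddle point; the 143 steps of its class computed alike show a median of 62%, eight of ten between 55% and 68%: this step lies inside that span. Up to a reaction energy of +25.4 kcal/mol, their median, these steps make up the less uphill half, with saddle points at a median of 57%; the other half at 65%: in this class the bonds have come less far at the saddle points of the less uphill steps; this step is of the less uphill half. Three classes, computed alike and ordered by their median reaction energies, each with that median and, behind it, the median of how far the bonds have come at its saddle points: 158 steps of the kind a 1,3-dipolar cycloaddition of an azimine to an alkyne: -51.5 kcal/mol, 30%; 120 steps of the kind a propargyl Claisen-type [3,3]-sigmatropic rearrangement to an allene: -24.9 kcal/mol, 38%; this step's own class, 143 steps: +25.4 kcal/mol, 62%. In this step's class the bonds have come within 7 points of the class's median in eight of ten or more of the steps: so much to allow for on a next step of the class; less far the less uphill that next step is.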